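`c1ccc([C:3]2=[N:5][C@@H:8](c3cccnc3)[CH2:1]2)cc1`

This case opens with what the drawing itself offers. The reactant holds a four-membered ring with one nitrogen atom in it. C3 carries a phenyl group and a double bond to N5; C8 carries a pyridyl group and one hydrogen; C1 is the methylene that links C3 and C8. The reaction as drawn is `c1ccc([C:3]2=[N:5][C@@H:8](c3cccnc3)[CH2:1]2)cc1>>c1ccc([C:3](/[N:5]=[CH:8]/c2cccnc2)=[CH2:1])cc1`. As drawn, from left to right, this step is a four-electron ring opening of a 1-azetine. Reading the two sides against each other, C1-C8 breaks, C1-C3 rises to a double bond, N5-C8 rises to a double bond, and C3-N5 drops to a single bond. The open chain that results has the phenyl group and a methylene end on C3, and the pyridyl group on C8.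

How high is the barrier to this step, and what exactly does such a figure stand for? Which kind of energy is being quoted, and from which point on the path is it counted? Throughout, energies are given in electronic energy at ωB97M-V/def2-TZVP//B3LYP-D3(BJ)/def2-SVP in the gas phase, unless something else is named, and a barrier is counted from the reactant at its lowest located minimum. For this step the calculation finds a barrier of 31.3 kcal/mol in electronic energy above the reactant at its lowest located minimum at ωB97M-V/def2-TZVP//B3LYP-D3(BJ)/def2-SVP in the gas phase.

The next kind of energy brings in the vibrations, and the step then shows a barrier of 29.6 kcal/mol in electronic energy with zero-point energy above the reactant at its lowest located minimum at ωB97M-V/def2-TZVP//B3LYP-D3(BJ)/def2-SVP in the gas phase. Enthalpy comes next, as a barrier of 29.6 kcal/mol in enthalpy above the reactant at its lowest located minimum at ωB97M-V/def2-TZVP//B3LYP-D3(BJ)/def2-SVP in the gas phase. Turning to free energy, the step has a barrier of 30.2 kcal/mol in free energy (harmonic, 1 atm) above the reactant at its lowest located minimum at ωB97M-V/def2-TZVP//B3LYP-D3(BJ)/def2-SVP in the gas phase. The treatment of low modes after Grimme places the entropy of each vibration between that of a harmonic oscillator and that of a free rotor, closer to the rotor the softer the vibration, and it leaves zero-point energy and enthalpy harmonic. With this treatment the step has a barrier of 29.9 kcal/mol in free energy (low modes after Grimme, 1 atm) above the reactant at its lowest located minimum at ωB97M-V/def2-TZVP//B3LYP-D3(BJ)/def2-SVP in the gas phase. The last setting is the standard state, where the step carries a barrier of 30.2 kcal/mol in free energy (harmonic, 1 M) above the reactant at its lowest located minimum at ωB97M-V/def2-TZVP//B3LYP-D3(BJ)/def2-SVP in the gas phase. Beside it stands a barrier of 29.9 kcal/mol in free energy (low modes after Grimme, 1 M) above the reactant at its lowest located minimum at ωB97M-V/def2-TZVP//B3LYP-D3(BJ)/def2-SVP in the gas phase.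

From where is the count made? The minimum at the reactant end of the path offers a starting point of its own, and from there the step has a barrier of 31.3 kcal/mol in electronic energy above the minimum at the reactant end of the path at ωB97M-V/def2-TZVP//B3LYP-D3(BJ)/def2-SVP in the gas phase.

Where does the step lead? The step has a reaction energy of -2.4 kcal/mol in electronic energy between the minima at the two ends of the path at ωB97M-V/def2-TZVP//B3LYP-D3(BJ)/def2-SVP in the gas phase. The calculation also shows a reaction energy of -7.7 kcal/mol in electronic energy between the minima at the two ends of the path at B3LYP-D3(BJ)/def2-SVP in the gas phase.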